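`Clc1ccc([C+]([CH:9]=[CH2:1])[CH:6]=[CH2:7])cc1`

Right, the bonds. C1-C7 has to form. C1-C9 drops to a single bond. C6-C7 drops to a single bond. The bond from C6 to the carbon that carries the chlorophenyl ring rises to a double bond. Nothing on the list breaks outright.

I look at the reactant, `[CH2:1]=[CH:9][C+]([CH:6]=[CH2:7])c1ccc(Cl)cc1`. It is a cation. Its charged carbon carries a chlorophenyl ring and two vinyl arms, one made of C9 and C1, the other of C6 and C7. C1 and C7 are the two methylene ends. Joining them closes a five-membered ring, so I arrive at `Clc1ccc(C2=[CH:6][CH2:7][CH2:1][CH+:9]2)cc1`, with the formal charge on C9.

The saddle point and the minima on both sides were optimised at B3LYP-D3(BJ)/def2-SVP. Every other level is a single point on those geometries. How high is the barrier at the geometry's own level? What is the reaction energy? How far do both numbers differ at the other levels?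

Energies are given in electronic energy at B3LYP-D3(BJ)/def2-SVP in the gas phase, unless something else is named, and a barrier is counted from the reactant at its lowest located minimum.

I start at home. The calculation finds a barrier of 15.1 kcal/mol in electronic energy above the reactant at its lowest located minimum at B3LYP-D3(BJ)/def2-SVP in the gas phase. For the step as a whole, it has a -7.8 kcal/mol reaction energy in electronic energy between the separate, relaxed molecules of the two sides at B3LYP-D3(BJ)/def2-SVP in the gas phase.

Now I keep the functional and change the basis set. This single point comes to a barrier of 14.8 kcal/mol in electronic energy above the reactant at its lowest located minimum at B3LYP-D3(BJ)/6-31G(d)//B3LYP-D3(BJ)/def2-SVP in the gas phase. The two sides of the step stand at a -7.3 kcal/mol reaction energy in electronic energy between the separate, relaxed molecules of the two sides at B3LYP-D3(BJ)/6-31G(d)//B3LYP-D3(BJ)/def2-SVP in the gas phase. I write down the shift. Set against B3LYP-D3(BJ)/def2-SVP, B3LYP-D3(BJ)/6-31G(d)//B3LYP-D3(BJ)/def2-SVP moves the barrier, counted from the reactant at its lowest located minimum, by 0.4 kcal/mol, which counts as about the same, both in electronic energy in the gas phase.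

On to another method, on the same geometries. This single point yields a barrier of 12.8 kcal/mol in electronic energy above the reactant at its lowest located minimum at M06-2X/6-31G(d)//B3LYP-D3(BJ)/def2-SVP in the gas phase. The step itself comes out with a -11.4 kcal/mol reaction energy in electronic energy between the separate, relaxed molecules of the two sides at M06-2X/6-31G(d)//B3LYP-D3(BJ)/def2-SVP in the gas phase. Again the shift. Set against B3LYP-D3(BJ)/def2-SVP, M06-2X/6-31G(d)//B3LYP-D3(BJ)/def2-SVP lowers the barrier, counted from the reactant at its lowest located minimum, by 2.4 kcal/mol, both in electronic energy in the gas phase.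

I stay with this method and change the basis set. What comes out is a barrier of 13.1 kcal/mol in electronic energy above the reactant at its lowest located minimum at M06-2X/6-311+G(d,p)//B3LYP-D3(BJ)/def2-SVP in the gas phase. Across the step I get a -10.4 kcal/mol reaction energy in electronic energy between the separate, relaxed molecules of the two sides at M06-2X/6-311+G(d,p)//B3LYP-D3(BJ)/def2-SVP in the gas phase. I note the shift. Set against B3LYP-D3(BJ)/def2-SVP, M06-2X/6-311+G(d,p)//B3LYP-D3(BJ)/def2-SVP lowers the barrier, counted from the reactant at its lowest located minimum, by 2.1 kcal/mol, both in electronic energy in the gas phase.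

One method remains. Here the saddle point stands at a barrier of 13.2 kcal/mol in electronic energy above the reactant at its lowest located minimum at ωB97X-D/def2-SVP//B3LYP-D3(BJ)/def2-SVP in the gas phase. The step carries a -14.8 kcal/mol reaction energy in electronic energy between the separate, relaxed molecules of the two sides at ωB97X-D/def2-SVP//B3LYP-D3(BJ)/def2-SVP in the gas phase. Once more the shift. Set against B3LYP-D3(BJ)/def2-SVP, ωB97X-D/def2-SVP//B3LYP-D3(BJ)/def2-SVP lowers the barrier, counted from the reactant at its lowest located minimum, by 2.0 kcal/mol, both in electronic energy in the gas phase.

Now the final basis set with this method. The calculation has a barrier of 13.2 kcal/mol in electronic energy above the reactant at its lowest located minimum at ωB97X-D/6-311+G(d,p)//B3LYP-D3(BJ)/def2-SVP in the gas phase. For the step, I write a -13.0 kcal/mol reaction energy in electronic energy between the separate, relaxed molecules of the two sides at ωB97X-D/6-311+G(d,p)//B3LYP-D3(BJ)/def2-SVP in the gas phase. One entry is still open. Set against B3LYP-D3(BJ)/def2-SVP, ωB97X-D/6-311+G(d,p)//B3LYP-D3(BJ)/def2-SVP lowers the barrier, counted from the reactant at its lowest located minimum, by 2.0 kcal/mol, both in electronic energy in the gas phase.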